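On seeing the structures, the forecaster thought first of the pyridone. The step as drawn: `c1ccccc1O[C@@:2]([NH2+:11][C@@H]([C@@H]1C[C@]1(c1ccccc1)C(N(CC)CC)=O)c1ccccc1)([O-:7])OC(C)(C)C.[O:9]=[c:6]1[nH:1]cccc1>>c1cc([C@H]([C@@H]2C[C@@]2(C(N(CC)CC)=O)c2ccccc2)[NH:11][C@:2](OC(C)(C)C)(Oc2ccccc2)[OH:7])ccc1.c1ccc[n:1][c:6]1[OH:9]`. The step is a proton relay through 2-pyridone that turns a zwitterionic tetrahedral adduct into the neutral form. On the left, N11 bears H11 and a positive charge, O7 on C2 bears a negative charge, and N1 of the pyridone bears H1 next to C6, which is double-bonded to O9. On the right, the former H1 stands on O7 and the former H11 stands on O9. Two bonds form, O7-H1 and H11-O9, and two break, N11-H11 and N1-H1.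

What can a reader of these drawings claim with no number in hand? The forecaster reasoned that the pyridone would act as a shuttle for both protons. It pictured the molecule bridging the two charged sites in the reactant, with small need for reorganisation. The forecaster argued that separated charges on nearby atoms would be poorly stabilised in the gas phase. It judged O7 to be an extremely strong base, only partly tempered by the two further oxygens on C2. The collapse of the charges should outweigh the supposed cost of the hydroxypyridine tautomer, which the forecaster mistook for the less favourable one, though on its own in the gas phase it is slightly the more stable. The forecaster assumed that free energy corrections would shrink the barrier further. And how far should each proton stand from its atoms? The forecaster expected O7 to pull on H1 first. It reasoned that H11 would move once O9 gained negative charge. H11 should therefore be only moderately stretched from N11, and it should stand fairly far from O9.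

A sceptic wants to know the origin of an energy before weighing it. Both energies and geometries rest on a neural network potential, OrbMol v2. Throughout, the measure is gas-phase free energy (298 K and 1 atm, low modes after Grimme), from the starting minimum; at the reactant end the molecules lie together as a single complex.

What is the balance between the two sides? This step has a reaction energy that comes to -1.3 kcal/mol between the two end minima, the products lying together as one complex. How high is the barrier itself? The calculation arrives at a barrier that comes to 2.6 kcal/mol. The blind guess of 3.0 kcal/mol for the barrier ended up 0.4 kcal/mol too high. Only one starting conformer and arrangement of the partners was followed.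

Next, the geometry, and the two outer pictures are needed as a yardstick. The reactant has N11-H11 of length 1.05 Å at the start of the path and N1-H1 at 1.04 Å at the path's start. The product has O7-H1 of length 1.00 Å at the path's end and H11-O9 at 1.00 Å at the path's product end.

Which atoms hold H1 in the transition state? The optimised structure shows an N1-H1 distance of 1.14 Å at the saddle and O7-H1 at 1.38 Å in the transition state. Lengths alone leave open how much of each bond is present, and that has to be asked separately. On that question, the bond orders are Wiberg values, from GFN2-xTB. For H1 the calculation gives a bond order of 0.61 for N1-H1 at the saddle and a bond order of 0.27 for O7-H1. What of the carbon-oxygen bonds on either side of the relay? They carry a bond order of 1.17 for C2-O7 and a bond order of 1.31 for O9-C6.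

That leaves H11, which needs its own look. Its two contacts carry a bond order of 0.37 for N11-H11 and a bond order of 0.50 for H11-O9. And the distances? On the nitrogen side, the saddle point has N11-H11 measuring 1.35 Å in the transition state. The forecast of 1.17 Å for N11-H11 ended up 0.18 Å too short. On the oxygen side, the same structure shows an H11-O9 length of 1.16 Å in the transition structure. The guess of 1.36 Å for H11-O9 came out 0.20 Å too long. The expectation that H1 would move first did not hold, as H11 is further along at the saddle. The potential was fitted to ωB97M-V/def2-TZVPD. The energy of the saddle point was lowered by three tenths of a kcal/mol, to agree with DFT on related steps.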